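I start from the reaction as drawn: `[CH:8]#[N+:9][CH2-:3].COCC[C:1]#[CH:5]>>COCC[C:1]1=[CH:5][CH2:3][N:9]=[CH:8]1`. Two bonds have to form, C8-C1 and C3-C5. No bond is drawn as breaking. C1-C5 is a triple bond in the alkyne and a double bond in the product, and C8-N9 likewise goes from triple to double. C1 carries the methoxyethyl chain. C5 carries a hydrogen. On the other partner, N9 stands between C8 and the methylene end C3. So C8 meets C1, and C3 meets C5. The product holds a five-membered ring. I accept that map and move on.

As drawn, from left to right, this step is a 1,3-dipolar cycloaddition of a nitrile ylide to an alkyne.

Now I want a barrier, and a barrier always belongs to some level. I fix the geometry. The saddle point and the minima on both sides were optimised at B3LYP-D3(BJ)/def2-SVP. Every other level is a single point on those structures. There are two other levels here: ωB97X-D/def2-SVP and ωB97X-D/6-311+G(d,p). I have three questions. Which way does the barrier shift at each of them? By how much? How high does it stand at each?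

One convention comes before any energy. Unless something else is named, an energy here is an electronic energy at B3LYP-D3(BJ)/def2-SVP in the gas phase, and a barrier is counted from the separated molecules.

I take the shifts now, and I begin with the level that keeps the basis set of the geometry's level. From B3LYP-D3(BJ)/def2-SVP to ωB97X-D/def2-SVP//B3LYP-D3(BJ)/def2-SVP the barrier, counted from the separated molecules, rises by 2.2 kcal/mol; both barriers are in electronic energy in the gas phase. Next the other basis set enters as well. From B3LYP-D3(BJ)/def2-SVP to ωB97X-D/6-311+G(d,p)//B3LYP-D3(BJ)/def2-SVP the barrier, counted from the separated molecules, rises by 2.7 kcal/mol; both barriers are in electronic energy in the gas phase.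

That settles direction and size. Now I want the heights themselves, in the same order. At the geometry's own level, the step faces an 8.8 kcal/mol barrier in electronic energy above the separated molecules at B3LYP-D3(BJ)/def2-SVP in the gas phase. The next level gives an 11.0 kcal/mol barrier in electronic energy above the separated molecules at ωB97X-D/def2-SVP//B3LYP-D3(BJ)/def2-SVP in the gas phase. The last one gives an 11.5 kcal/mol barrier in electronic energy above the separated molecules at ωB97X-D/6-311+G(d,p)//B3LYP-D3(BJ)/def2-SVP in the gas phase.

One question is left: what lies between the two sides of the step? On the left stand two separate molecules, on the right one ring. I keep the order of levels. The step starts with a -92.8 kcal/mol reaction energy in electronic energy between the separate, relaxed molecules of the two sides at B3LYP-D3(BJ)/def2-SVP in the gas phase. The next level yields a -100.2 kcal/mol reaction energy in electronic energy between the separate, relaxed molecules of the two sides at ωB97X-D/def2-SVP//B3LYP-D3(BJ)/def2-SVP in the gas phase. The last level yields a -96.0 kcal/mol reaction energy in electronic energy between the separate, relaxed molecules of the two sides at ωB97X-D/6-311+G(d,p)//B3LYP-D3(BJ)/def2-SVP in the gas phase.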